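All that the forecaster could see was the structures and the bonds that change, with no number from the calculation. The reaction as drawn is `CC/[CH:5]=[N+:3](/C)[CH2-:7].CO/[CH:9]=[CH:2]/C>>CC[C@H:5]1[N:3](C)[CH2:7][C@@H:9](OC)[C@@H:2]1C`. As drawn, from left to right, this step is a 1,3-dipolar cycloaddition of an azomethine ylide to an alkene. Partner A is `[CH2-:7]/[N+:3](C)=[CH:5]\CC`, which bears N3, C5 and C7, and partner B is `C/[CH:2]=[CH:9]/OC`, which bears C2 and C9. In partner A, N3 carries a methyl group and a positive charge, C5 carries an ethyl group, and C7 is a methylene end with a negative charge. In partner B, C9 carries the methoxy group and C2 carries a methyl group. The bonds C5-C2 and C7-C9 form, the double bonds C5-N3 and C2-C9 drop to single bonds, and a five-membered ring closes.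

The forecaster reasoned that partner A has no stabilizing acceptor and would be strongly electron-rich. The forecaster reasoned that the methoxy group should push density into the double bond of partner B as well. The forecaster judged this pairing a mismatch, and it expected a weaker orbital interaction than an electron-poor alkene would give. From that mismatch the forecaster inferred a figure for the barrier above the complex of the two partners.

The forecaster expected the two new bonds to be unequal. The forecaster reasoned that the empty orbital of the alkene should be concentrated at C9, and it reasoned that the occupied orbital of partner A should be largest at the unsubstituted end, C7. The forecaster concluded that C7-C9 should be shorter at the transition state and that C5-C2 between the two substituted carbons should be longer. The forecaster argued that a moderate orbital match should put the transition state in a central position along the path.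

Now to the calculation, where the path runs in one stage. One convention comes first: energies are given in electronic energy at ωB97M-V/def2-TZVP//B3LYP-D3(BJ)/def2-SVP in the gas phase and a barrier is counted from the complex of the two partners, unless something else is named. The climb comes out as a barrier of 8.0 kcal/mol in electronic energy above the complex of the two partners at ωB97M-V/def2-TZVP//B3LYP-D3(BJ)/def2-SVP in the gas phase. The blind forecast of 14.0 kcal/mol for the barrier in electronic energy above the complex of the two partners at ωB97M-V/def2-TZVP//B3LYP-D3(BJ)/def2-SVP in the gas phase turned out 6.0 kcal/mol too high. The far end of the path lies at a reaction energy of -64.8 kcal/mol in electronic energy between the minima at the two ends of the path at ωB97M-V/def2-TZVP//B3LYP-D3(BJ)/def2-SVP in the gas phase.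

Next come the two new bonds, starting with the one between the substituted carbons. The optimised structure has a C5-C2 distance of 2.35 Å at the transition state. The forecast of 2.45 Å for C5-C2 turned out 0.10 Å too long, which counts as a hit. At the methylene end, the same structure has a C7-C9 distance of 2.53 Å. The forecast of 2.22 Å for C7-C9 turned out 0.31 Å too short. Set side by side, C5-C2 at the transition state, 2.35 Å, is shorter than C7-C9, 2.53 Å. The forecast that C7-C9 would be the shorter of the two does not hold. For comparison, the finished bonds show a C5-C2 distance of 1.55 Å at the product end of the path and a C7-C9 distance of 1.53 Å.

The frontier orbitals of the two partners are worth a look at this point. The calculation places the HOMO of partner A at -4.1 eV at B3LYP-D3(BJ)/def2-SVP and the HOMO of partner B at -5.8 eV at B3LYP-D3(BJ)/def2-SVP. The gap from the HOMO of partner B to the LUMO of partner A at B3LYP-D3(BJ)/def2-SVP, 5.9 eV, is larger than the gap from the HOMO of partner A to the LUMO of partner B at B3LYP-D3(BJ)/def2-SVP, 5.0 eV.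

What remains is the position of the saddle point along the path, and for that a chemist wants bond orders and charges. Here bond orders are Wiberg bond orders in the IAO basis and charges are IAO charges, at B3LYP-D3(BJ)/def2-SVP. Across the two partners, partner A has given up 0.09 e of charge at the transition state, and partner B has taken up 0.09 e of charge at the transition state. The saddle point shows C5-C2 with a bond order of 0.28 at the transition state and C7-C9 with a bond order of 0.26. The bonds of the starting skeleton show C5-N3 with a bond order of 1.31, C2-C9 with a bond order of 1.56 and C7-N3 with a bond order of 1.28. C5-C2 has made 28% of its change in bond order, and C7-C9 has made 25% of its change in bond order. The two forming bonds have made 26% of their change in bond order on average. The blind forecast that the transition state would be central does not hold: the transition state is early.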